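We begin at the reactant end of the path, with the two partners on the board and every reacting atom labelled: `CC(C)/[CH:4]=[N+:7](/C)[CH2-:8].FC[C:5]#[CH:6]>>CC(C)[C@H:4]1[N:7](C)[CH2:8][C:5](CF)=[CH:6]1`.

Let us read the left side slowly. C4 carries a hydrogen and the isopropyl group, and it is joined by a double bond to N7. N7 bears a methyl group and a formal positive charge, and its other neighbour is C8, a methylene end with a formal negative charge. In the second partner, C6 is the terminal alkyne carbon, with its one hydrogen, and a triple bond joins it to C5. C5 carries the fluoromethyl group.

The step drawn here, read from left to right, is a 1,3-dipolar cycloaddition of an azomethine ylide to an alkyne.

Now we compare the two sides of the arrow. Two bonds form, C4-C6 and C8-C5. C4-N7 drops to a single bond, and C6-C5 is drawn triple on the left and double on the right. On the right we count a ring of five atoms, running C4, N7, C8, C5, C6 and back to C4. The fluoromethyl group stays on C5, the methyl group stays on N7, and the isopropyl group stays on C4, which is now a stereocentre. The drawn ring carries no formal charges.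

That leaves us three questions, and we take each one as we walk along the path. We fix our terms here, so that everyone at the board reads the numbers alike. The level is B3LYP-D3(BJ)/def2-SVP in the gas phase, the energies are given in electronic energy and a barrier is counted from the complex of the two partners, unless something else is named. Charges are IAO charges and bond orders are Wiberg bond orders in the IAO basis.

Where on the path does the transition state lie? The transition state lies at 20% of the stretch of the path in which the bonds change.

How far have the two forming bonds come at that saddle point? At the transition state the two forming bonds stand, on average, at 15% of their change in bond order; under 40% counts as early and over 60% as late, so it is early; the per cent of the stretch measures something else, the place on the way.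

Let us put the atoms of those two bonds on the board, C4 facing C6 and C8 facing C5. 20% of the way along the stretch of the path in which the bonds change, the electronic energy at B3LYP-D3(BJ)/def2-SVP in the gas phase lies 1.7 kcal/mol above the complex of the two partners; C4-C6 measures 2.51 Å (bond order 0.20), C8-C5 measures 2.59 Å (0.17).

How high is the saddle point above the starting complex? The climb comes out as a barrier of 1.7 kcal/mol at B3LYP-D3(BJ)/def2-SVP in the gas phase, in electronic energy, above the complex of the two partners. Beside it stands a barrier of 2.8 kcal/mol at ωB97M-V/def2-TZVP//B3LYP-D3(BJ)/def2-SVP in the gas phase, in electronic energy, above the complex of the two partners.

The path has a single stage.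

We now turn to C4-C6 and C8-C5 once more, on the far side of the barrier. 76% of the way along the stretch of the path in which the bonds change, the electronic energy at B3LYP-D3(BJ)/def2-SVP in the gas phase lies 37.9 kcal/mol below the complex of the two partners; C4-C6 measures 1.81 Å (bond order 0.85), C8-C5 measures 1.86 Å (0.81). The path goes on beyond the point at 76% of that stretch: the energy there is still 42.0 kcal/mol above the minimum at the product end of the path. For the step as a whole, the calculation gives a -79.9 kcal/mol reaction energy at B3LYP-D3(BJ)/def2-SVP in the gas phase, in electronic energy, between the minima at the two ends of the path.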